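`O=[c:3]1[o:2][c:6](-c2cccc(-c3ccc(Br)cc3)c2)[n:7][s:9]1`

You start from the bonds that have to be made and broken: C6-O2 and S9-C3 have to be broken, and every other link between the labelled atoms stays, in this reaction: `O=[c:3]1[o:2][c:6](-c2cccc(-c3ccc(Br)cc3)c2)[n:7][s:9]1>>O=[C:3]=[O:2].Brc1ccc(-c2cccc([C:6]#[N+:7][S-:9])c2)cc1`. The step drawn here, read from left to right, is a loss of carbon dioxide from a 1,3,4-oxathiazol-2-one to a nitrile sulfide.

Take the reactant as drawn. Its five-membered ring runs C3, O2, C6, N7, S9 and back to C3, which gives two carbons, one oxygen, one nitrogen and one sulfur. What sits on C3? Inside the ring, C3 is bonded to O2 and S9; outside the ring, it carries a carbonyl oxygen. What sits on C6? Inside the ring, C6 is bonded to O2 and N7; outside the ring, it bears a phenyl ring. That phenyl ring carries a second phenyl ring, meta to C6, and the second ring has a bromine para to the link between the two rings. And N7 and S9? Each is bonded to its two ring neighbours and carries nothing else.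

Now cut C6-O2 and S9-C3. Where do the atoms end up? C3 goes off with O2 and the carbonyl oxygen as carbon dioxide, and C3-O2 is a double bond there. The other three ring atoms remain as an open chain on the phenyl ring: C6-N7 is a triple bond, N7 bears a formal positive charge, and S9, now the end of the chain, bears a formal negative charge. The two phenyl rings and the bromine appear in the product as they stand in the reactant.

Counted from the reactant at its lowest located minimum: electronic energies, gas phase, geometries from B3LYP-D3(BJ)/def2-SVP throughout. Between B3LYP/def2-SVP and B3LYP-D3(BJ)/def2-SVP this step's barrier moves by -0.2 kcal/mol: from 34.3 kcal/mol to 34.1 kcal/mol. Among the 97 steps of its class computed alike the median move is -0.2 kcal/mol; between -0.4 kcal/mol and -0.1 kcal/mol lie eight of ten: this step lies inside that span. The class's median move, -0.2 kcal/mol, is small: what counts on a next step of this class computed alike is the allowance: the barrier at B3LYP/def2-SVP with the median added came within 0.2 kcal/mol of the barrier at B3LYP-D3(BJ)/def2-SVP in eight of ten or more of these steps. Held against this step: the sum, 34.1 kcal/mol, lies 0.0 kcal/mol from the barrier at B3LYP-D3(BJ)/def2-SVP, 34.1 kcal/mol: inside the allowance. This step's barrier is better taken from ωB97M-V/def2-TZVP, which on the same geometries gives 41.8 kcal/mol.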